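In `Cl[C:6]#[N+:4][N-:9]c1ccccc1.Fc1cc(F)cc([C:2]#[CH:5])c1>>Fc1cc(F)cc(-[c:2]2[n:9](-c3ccccc3)[n:4][c:6](Cl)[cH:5]2)c1`, the groups at the reacting atoms can be read directly from the drawing. The first molecule is a chain of three atoms, C6, N4 and N9. A chlorine atom sits on C6, and a phenyl ring sits on N9. C6 is triply bonded to N4, which carries a formal positive charge, and N9, joined to N4 by a single bond, carries a formal negative charge. The second molecule is an alkyne, with C2 triply bonded to C5. C5 bears a hydrogen atom, and C2 bears a phenyl ring with two fluorine atoms, each meta to the alkyne. The two ends of the chain add across the alkyne: C6-C5 forms between the chlorine-bearing carbon and the hydrogen-bearing alkyne carbon, and N9-C2 forms between the phenyl-bearing nitrogen and the aryl-bearing alkyne carbon, in the same step. At the transition state, C6, N4, N9, C2 and C5 make up a ring of five atoms. C6-N4 drops to a double bond and C5-C2 drops to a double bond in the product as drawn with localised bonds. New in the product is a pyrazole ring, in which C6 bears the chlorine, C5 the hydrogen, C2 the fluorinated ring and N9 the phenyl ring, while N4 bears no group.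

We have computed 31 reactions of this reaction's class ourselves and counted them into a card (a summary in numbers, counted over reactions of one class); as drawn, each of them is a 1,3-dipolar cycloaddition of a nitrile imine to an alkyne; without exception they pair a nitrile imine with a terminal alkyne; for each the path counted is the one that bonds the substituted carbon of the alkyne to the nitrogen end of the dipole; their size: 17 to 23 non-hydrogen atoms in all. All energies here are electronic, at ωB97M-V/def2-TZVP//B3LYP-D3(BJ)/def2-SVP in the gas phase, and a barrier is measured from the separated molecules. On the card the middle eight tenths of the barriers run from 1.7 kcal/mol to 7.0 kcal/mol, around a median of 3.2 kcal/mol. With each member left out in turn, the median of the others misses its barrier by 2.1 kcal/mol on the mean and comes within two kcal/mol for 55% of them. For this reaction the estimate, the median of the other members, is 3.5 kcal/mol. The barrier that the calculation finds for this reaction is 2.2 kcal/mol. Among the card's barriers this one lies inside the span that holds eight of ten. By 1.3 kcal/mol the estimate is too high: a miss smaller than the card's mean error, 2.1 kcal/mol. At the saddle point, for C6-C5 eight of ten of the card's reactions have 2.26 Å to 2.34 Å, the card estimates 2.30 Å, and the calculation gives 2.30 Å; for N9-C2 eight of ten of the card's reactions have 2.55 Å to 2.81 Å, the card estimates 2.67 Å, and the calculation gives 2.81 Å.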